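The ring to watch is the one at the saddle point of `FC(F)(F)[C:4]#[N+:2][O-:1].COC[CH:3]=[CH2:6]>>COC[C@H:3]1[C:4](C(F)(F)F)=[N:2][O:1][CH2:6]1`: the reacting atoms form a ring of five atoms, running C4, N2, O1, C6, C3 and back to C4. Three of those atoms come from `FC(F)(F)[C:4]#[N+:2][O-:1]`, a nitrile oxide. As drawn, O1 carries a formal negative charge and is singly bonded to N2, N2 carries a formal positive charge, and N2 is triple-bonded to C4. C4 also bears the trifluoromethyl group, which stays on it through the step. The other two atoms come from `COC[CH:3]=[CH2:6]`. Here C3 and C6 share a double bond; C6 is the methylene end, and C3 holds one hydrogen and the methoxymethyl chain, with the ether oxygen one carbon away from C3.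

Now the product, `COC[C@H:3]1[C:4](C(F)(F)F)=[N:2][O:1][CH2:6]1`. Reading round it, C3 is bonded to C4 and to C6, C4 is double-bonded to N2, N2 is singly bonded to O1, and O1 is bonded to C6, so a ring has closed and the formal charges are gone. Which bonds must form? Two: C4-C3 forms and O1-C6 forms. The ends of the partners pair up in one particular way here: the carbon of the nitrile oxide joins the alkene carbon that carries the chain, and the oxygen joins the methylene end. C4-N2, a triple bond as drawn, is a double bond in the product, and C3-C6 drops to a single bond. O1-N2 is drawn as a single bond on both sides. Every atom of both partners stays in the product, and C3 is a stereocentre as drawn.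

Each number in a solvent rests on single points at the gas-phase geometries, in electronic energy at B3LYP-D3(BJ)/def2-SVP, and is set against the gas phase; the barrier is counted from the complex of the two partners; up to 0.5 kcal/mol counts as about the same. The calculation finds a barrier of 13.8 kcal/mol in the gas phase for this step. For acetonitrile, the conductor-like model lowers the barrier by 0.8 kcal/mol; SMD lowers it by 0.7 kcal/mol. For toluene, the conductor-like model lowers the barrier by 0.4 kcal/mol; SMD leaves it unchanged to the tenth of a kcal/mol: both count as about the same as in the gas phase. In the conductor-like model the barrier comes out about the same in acetonitrile and in toluene: 0.4 kcal/mol apart. By charge is meant the IAO charge. The labelled atoms are O1, N2 and C4 of the nitrile oxide and C3 and C6 of the alkene partner; at them C4-C3 and O1-C6 form, C4-N2 goes from a triple to a double bond as drawn, and C3-C6 drops to a single bond. The labelled atoms bear 0.22 e less charge, whatever its sign, at the transition state than at the reactant end of the path. Take 100 steps computed alike whose labelled atoms bear over 0.10 e less charge, signs aside, at the transition state: acetonitrile in the conductor-like model lowers the barrier in 31 of them, leaves it about the same in 36 and raises it in 33; this step is among the 31 with the lower barrier; in SMD acetonitrile lowers this step's barrier.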